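`CC(=O)c1ccc([C:7](=O)[O:8]/[CH:2]=[N:4]/C)cc1`

What becomes of the bonds N4-C7 and O8-C7 in `CC(=O)c1ccc([C:7](=O)[O:8]/[CH:2]=[N:4]/C)cc1>>CC(=O)c1ccc([C:7](=O)[N:4](C)[CH:2]=[O:8])cc1`, and what barrier does this step have?

The step drawn here, read from left to right, is a Mumm rearrangement.

The bond N4-C7 has to be made and the bond O8-C7 has to be broken. Two further changes lie at C2: C2-O8 rises to a double bond and C2-N4 drops to a single bond. The reactant is one neutral molecule, so all of this happens within it, and no atom in either structure carries a formal charge. Its core is a benzene ring with two substituents in para positions. One ring carbon bears an acetyl group, which stands apart from the reacting atoms and is drawn unchanged on both sides. The opposite ring carbon bears C7, a carbonyl carbon whose doubly bonded oxygen is likewise drawn unchanged on both sides. C7 has O8 as its third partner, and O8 links it to C2. C2 bears one hydrogen and a double bond to N4, and N4 bears a methyl group. Along this chain N4 stands three bonds from C7, through C2 and O8. In the product, an imide, N4 bears C7, C2 and the methyl group, and C2 is a formyl carbon with its hydrogen and a double bond to O8. C7 stays attached to the benzene ring and keeps its carbonyl oxygen, with N4 in the place O8 held.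

Geometries from B3LYP-D3(BJ)/def2-SVP; on them electronic energies in the gas phase, barriers from the reactant at its lowest located minimum. At B3LYP/def2-SVP this step's barrier is 24.2 kcal/mol, at B3LYP-D3(BJ)/def2-SVP 22.4 kcal/mol: a move by -1.8 kcal/mol. Over 52 steps of the class, computed alike, that change has a median of -0.9 kcal/mol; its middle eight tenths run from -1.8 kcal/mol to +0.3 kcal/mol: this step lies at the lower edge of that span. Add the class's median to a barrier at B3LYP/def2-SVP: in eight of ten or more of these steps the sum lay within 1.2 kcal/mol of the barrier at B3LYP-D3(BJ)/def2-SVP; on a next step of the class allow for as much. For this step the sum is 23.3 kcal/mol and the barrier at B3LYP-D3(BJ)/def2-SVP 22.4 kcal/mol: 0.9 kcal/mol apart, within the allowance; taken as it is, the barrier at B3LYP/def2-SVP misses that at B3LYP-D3(BJ)/def2-SVP by 1.8 kcal/mol; this step is itself among the 52 steps counted.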